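`o1[cH:8][cH:3][cH:1][cH:4]1.O=C1C=C(F)C(=O)[CH:7]=[CH:9]1`

Look at the ring of six atoms in which the bonds change: C8, C3, C1 and C4 from the furan `c1ccoc1`, C7 and C9 from the fluorinated quinone `O=C1C=CC(=O)C(F)=C1`. With labels the whole step is `o1[cH:8][cH:3][cH:1][cH:4]1.O=C1C=C(F)C(=O)[CH:7]=[CH:9]1>>O=C1C=C(F)C(=O)[C@@H:7]2[C@H:4]3O[C@H:8]([CH:3]=[CH:1]3)[C@H:9]12`. Read it off the drawing. C8-C9 forms and C4-C7 forms. C3-C1 rises to a double bond, while C8-C3 drops to a single bond, C1-C4 drops to a single bond and C9-C7 drops to a single bond. The transition state is the endo one, and the product is `O=C1C=C(F)C(=O)[C@H]2[C@@H]1[C@H]1C=C[C@@H]2O1`.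

Now the question you came for. How high is the barrier? And how many correct answers does that question have for one saddle point? You need a convention before any number, and here it is: the level is ωB97M-V/def2-TZVP//B3LYP-D3(BJ)/def2-SVP in the gas phase and the energies are given in electronic energy, unless something else is named; a barrier is counted from the separated molecules. With that agreed, the saddle point stands at a barrier of 13.5 kcal/mol in electronic energy above the separated molecules at ωB97M-V/def2-TZVP//B3LYP-D3(BJ)/def2-SVP in the gas phase.

What happens when you walk through the kinds of energy? Take the vibrations in their ground state, and you find a barrier of 14.7 kcal/mol in electronic energy with zero-point energy above the separated molecules at ωB97M-V/def2-TZVP//B3LYP-D3(BJ)/def2-SVP in the gas phase. The thermal step comes next, where going from electronic energy to enthalpy at B3LYP-D3(BJ)/def2-SVP in the gas phase moves the barrier, counted from the separated molecules, by 0.6 kcal/mol, which counts as about the same. The enthalpy itself gives you a barrier of 14.1 kcal/mol in enthalpy above the separated molecules at ωB97M-V/def2-TZVP//B3LYP-D3(BJ)/def2-SVP in the gas phase. Then comes the free energy, and for it the computed value is a barrier of 27.5 kcal/mol in free energy (harmonic, 1 atm) above the separated molecules at ωB97M-V/def2-TZVP//B3LYP-D3(BJ)/def2-SVP in the gas phase. As a shift, going from electronic energy to free energy (harmonic, 1 atm) at B3LYP-D3(BJ)/def2-SVP in the gas phase raises the barrier, counted from the separated molecules, by 14.0 kcal/mol.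

What about the softest vibrations? In the treatment after Grimme, the entropy of each vibration is placed between that of a harmonic oscillator and that of a free rotor, closer to the rotor the softer the vibration is, while zero-point energy and enthalpy remain harmonic. Treated this way, the step has a barrier of 27.9 kcal/mol in free energy (low modes after Grimme, 1 atm) above the separated molecules at ωB97M-V/def2-TZVP//B3LYP-D3(BJ)/def2-SVP in the gas phase. Change the standard state as well, and the calculation returns a barrier of 26.0 kcal/mol in free energy (low modes after Grimme, 1 M) above the separated molecules at ωB97M-V/def2-TZVP//B3LYP-D3(BJ)/def2-SVP in the gas phase. With harmonic entropies at that standard state you get a barrier of 25.6 kcal/mol in free energy (harmonic, 1 M) above the separated molecules at ωB97M-V/def2-TZVP//B3LYP-D3(BJ)/def2-SVP in the gas phase.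

Now keep the geometries and change only the level of theory. What does each one say? Side by side, on the geometries optimised at B3LYP-D3(BJ)/def2-SVP, the saddle point's and those of the minima on both sides, the barrier in electronic energy above the separated molecules in the gas phase comes to 11.6 kcal/mol at B3LYP-D3(BJ)/def2-SVP, 10.4 kcal/mol at B3LYP-D3(BJ)/6-31G(d), 15.1 kcal/mol at B3LYP-D3(BJ)/def2-TZVP, 15.7 kcal/mol at ωB97X-D/def2-TZVP and 13.5 kcal/mol at ωB97M-V/def2-TZVP. Against the geometry's own level, going from B3LYP-D3(BJ)/def2-SVP to B3LYP-D3(BJ)/6-31G(d)//B3LYP-D3(BJ)/def2-SVP, in electronic energy in the gas phase, lowers the barrier, counted from the separated molecules, by 1.1 kcal/mol. With the triple-zeta basis, going from B3LYP-D3(BJ)/def2-SVP to B3LYP-D3(BJ)/def2-TZVP//B3LYP-D3(BJ)/def2-SVP, in electronic energy in the gas phase, raises the barrier, counted from the separated molecules, by 3.5 kcal/mol. And for the other functional, going from B3LYP-D3(BJ)/def2-SVP to ωB97X-D/def2-TZVP//B3LYP-D3(BJ)/def2-SVP, in electronic energy in the gas phase, raises the barrier, counted from the separated molecules, by 4.1 kcal/mol.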